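`N#CC[C@@H:8]1[CH2:7][CH2:5][C:4]1=O`

A ketone carbonyl at C4 and a cyanomethyl group at the neighbouring ring carbon C8 are the groups on show in `N#CC[C@@H:8]1[CH2:7][CH2:5][C:4]1=O>>N#CC[CH:8]=[CH2:7].O=[C:4]=[CH2:5]`. The step drawn here, read from left to right, is a [2+2] cycloreversion of a cyclobutanone to a ketene and an alkene. The reactant, `N#CC[C@@H:8]1[CH2:7][CH2:5][C:4]1=O`, is a four-membered ring ketone bearing one side chain. Its ring atoms run in the order C4, C5, C7, C8. C5 and C7 are methylene carbons, and C8 holds one hydrogen and is the stereocentre as drawn. Two ring bonds break, C5-C7 and C8-C4, and these two share no atom. C5-C4 rises to a double bond. C7-C8 rises to a double bond. The ketene `[CH2:5]=[C:4]=O` holds C4, C5 and the oxygen. The alkene `[CH2:7]=[CH:8]CC#N` holds C7 as its methylene end and C8 with the cyanomethyl group, and C8 is no stereocentre there. The geometries are those optimised in the gas phase, and a solvent model enters by single-point energies on them; the zero of every barrier is the reactant at its lowest located minimum; every barrier here is an electronic energy at B3LYP-D3(BJ)/def2-SVP. In a conductor-like polarizable continuum model of acetonitrile this step's barrier is 51.3 kcal/mol; in the SMD (solvation model based on density) continuum model of acetonitrile it is 52.5 kcal/mol; that makes a shift of +1.2 kcal/mol. In the class as counted, 53 steps, this change of model moves the barrier by +1.1 kcal/mol in the median; +0.8 kcal/mol to +1.4 kcal/mol covers eight of ten steps; this step is one of the counted; it lies within that span. Should a further step of the class come up, add 1.1 kcal/mol to the value in the conductor-like model of acetonitrile, and the result estimates that step's barrier in the SMD model of acetonitrile, in most cases within 0.3 kcal/mol (so far does the span reach from its median); no error of a continuum model is in that margin, only the spread of the shift. Taking this step as the case, 51.3 kcal/mol plus 1.1 kcal/mol is 52.4 kcal/mol; in the SMD model of acetonitrile the calculation finds 52.5 kcal/mol, so that 0.1 kcal/mol lies between the two, inside the margin; without the 1.1 kcal/mol of the rule the gap is 1.2 kcal/mol.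

How often such an estimate holds was counted on some computed cases of the class; for further cases it may hold less often.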